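What happens to the barrier of a cycloaddition when an oxygen and a methylene trade places in a side group on its aryl ring?

The ethoxy member runs as `CCOc1cccc([C:8]#[N+:9][S-:5])c1.Cl[C:4]#[CH:1]>>CCOc1cccc(-[c:8]2[n:9][s:5][c:4](Cl)[cH:1]2)c1`, the methoxymethyl member as `COCc1cccc([C:8]#[N+:9][S-:5])c1.Cl[C:4]#[CH:1]>>COCc1cccc(-[c:8]2[n:9][s:5][c:4](Cl)[cH:1]2)c1`. Start with what the drawings settle. The chain C8, N9, S5 meets the triple bond C1-C4 of chloroacetylene. Two bonds form, C8-C1 and S5-C4. The product holds a five-membered ring with nitrogen and sulfur in it.

Now the change itself. The varied group stands on the benzene ring, meta to the ring carbon that bears C8. It stands on no atom that gains a bond and on no neighbour of one. Both groups hold two carbons and one oxygen. In the ethoxy member the oxygen is bonded to the benzene ring; in the methoxymethyl member a methylene is.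

A sceptic has three questions here. Can a change at that distance reach the barrier at all? If it does, does it reach both new bonds alike, or only one of them? And does the end of the step move with it?

The first thing to know is the size of the barrier in each member. Unless something else is named, an energy here is an electronic energy at ωB97M-V/def2-TZVP on geometries from B3LYP-D3(BJ)/def2-SVP in the gas phase, and a barrier is counted from the separated molecules. Setting the two members side by side in the calculation, going from the methoxymethyl member to the ethoxy member raises the barrier in electronic energy above the separated molecules at ωB97M-V/def2-TZVP//B3LYP-D3(BJ)/def2-SVP in the gas phase by 1.1 kcal/mol, from 12.3 kcal/mol to 13.4 kcal/mol.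

A barrier alone leaves the structure at its top open, and each transition state has to be examined bond by bond. Bond orders are Wiberg bond orders in the IAO basis, at B3LYP-D3(BJ)/def2-SVP. Where on the path do the two saddle points stand? The transition state is early in both members.

The varied group stands on the ring that carries C8. The bond to ask about next is C8-C1, and then S5-C4 on the sulfur side. Does either new bond stand in front of the other in the ethoxy member? At the transition state of the ethoxy member, C8-C1 and S5-C4 are about equally far along. The same question goes to the methoxymethyl member, and there at the transition state of the methoxymethyl member, C8-C1 and S5-C4 are about equally far along. What of the progress of each bond across the pair? The two members are about the same in the mean share of their change in bond order that the two forming bonds have made, the share of its change in bond order that C8-C1 has made, the share of its change in bond order that S5-C4 has made and the synchronicity, all at the transition state.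

That leaves the end of the step: does the product side carry the change? The reaction energy in electronic energy between the separate, relaxed molecules of the two sides at ωB97M-V/def2-TZVP//B3LYP-D3(BJ)/def2-SVP in the gas phase for the methoxymethyl member, -90.6 kcal/mol, and that for the ethoxy member, -90.0 kcal/mol, are about the same.

A final check on the size of the effect takes the barriers from the method that supplied the geometries. The barrier in electronic energy above the separated molecules at B3LYP-D3(BJ)/def2-SVP in the gas phase for the methoxymethyl member, 8.5 kcal/mol, and that for the ethoxy member, 9.3 kcal/mol, are about the same.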